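Which bonds change, and between which labelled atoms, in the step `CC(C)(C)[C:11]1=[CH:3][C@@H:10]2[O:2][C:7](=O)[C@@:1]1(Cl)[CH:8]=[CH:9]2>>O=[C:7]=[O:2].CC(C)(C)[c:11]1[c:1](Cl)[cH:8][cH:9][cH:10][cH:3]1`?

C1 carries a chlorine atom and is bonded to the carbonyl carbon C7; its neighbour C11 carries the tert-butyl group; C10 carries a hydrogen atom and the ring oxygen O2. The step drawn here, read from left to right, is a retro-Diels-Alder loss of carbon dioxide from the bicyclic adduct of a 2-pyrone and an alkyne.

The reactant `CC(C)(C)[C:11]1=[CH:3][C@H:10]2[CH:9]=[CH:8][C@:1]1(Cl)[C:7](=O)[O:2]2` has C1 and C10 as its bridgeheads, and three bridges of two atoms each join them. One bridge is C11 and C3, with a double bond drawn between them and a hydrogen atom on C3. A second is C8 and C9, also drawn with a double bond, each with one hydrogen atom. The third is the lactone link of C7 and O2, where C7 also carries the unlabelled carbonyl oxygen. Any two bridges, with the bridgeheads, make a six-membered ring.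

Two bonds break, and both tie the lactone bridge to a bridgehead: C1-C7 breaks at the carbon with chlorine, C10-O2 breaks at the carbon with hydrogen. No bond forms between atoms that were apart in the reactant. The freed bridge is `O=[C:7]=[O:2]`, in which O2-C7 rises to a double bond and C7 bears two oxygen atoms.

The six carbons C1, C8, C9, C10, C3 and C11 stay in one ring. C1-C8, C1-C11, C9-C10 and C10-C3, drawn single in the reactant, gain double-bond character. C8-C9 and C11-C3, drawn double in the reactant, are bonds of the new benzene ring in `CC(C)(C)[c:11]1[cH:3][cH:10][cH:9][cH:8][c:1]1Cl`, where C1 bears chlorine alone, C11 the tert-butyl group, and C10 its hydrogen alone.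

Both barriers count from the reactant at its lowest located minimum, at B3LYP-D3(BJ)/def2-SVP, with geometries and harmonic frequencies of that level, as an ideal gas at 298.15 K and 1 atm; in this class one molecule passes through the saddle point. Added here are the changes in zero-point energy and thermal enthalpy and the entropy term, which is minus the temperature times the change in entropy. In electronic energy 13.6 kcal/mol, in free energy 11.9 kcal/mol: this reaction's correction comes to -1.7 kcal/mol. One molecule keeps its translation and nearly all its rotation: the entropy term alone comes to -0.2 kcal/mol. Four in five of 163 counted reactions of the class show a correction from -2.2 kcal/mol to -1.5 kcal/mol, median -1.9 kcal/mol; here it lies inside that range. Taking 1.9 kcal/mol off the electronic barrier of each of these reactions gave the one in free energy to within 0.4 kcal/mol in at least four cases in five: the margin to keep. Here: 11.7 kcal/mol with the median correction, 11.9 kcal/mol by the calculation: 0.2 kcal/mol apart, inside the margin.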